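Which bonds have to be made and broken here, atom by atom? Start from the reaction as drawn: `C[C:9](=[CH2:4])[C:2](C1CCCC1)=[N+:7]=[N-:8]>>C[C:9]1=[C:2](C2CCCC2)[N:7]=[N:8][CH2:4]1`. As drawn, from left to right, this step is a 1,5-electrocyclisation of a vinyldiazo compound to a 3H-pyrazole.

You need one new bond, C4-N8, and you will find no bond that breaks outright. What happens to the bonds around it? C4-C9 drops to a single bond, C2-N7 drops to a single bond, and C9-C2 rises to a double bond. Now take the left side. The reactant is a single molecule with its diazo group on C2, drawn with a plus charge on N7 and a minus charge on N8. Where is the other reacting end? It is C4, the methylene end of the carbon-carbon double bond to C9. Follow the chain N8, N7, C2, C9, C4, and you see that the new bond joins its two ends. What else sits at the reacting atoms? C2 carries a cyclopentyl ring, and C9 carries a methyl group. Now take the right side. You have a single molecule there too, with no formal charge on any atom as drawn and a new ring of five atoms, two of them nitrogen. In the product, C4 is the one atom of that ring with hydrogens on it.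

Everything here is at B3LYP-D3(BJ)/def2-SVP in the gas phase, the geometries and harmonic frequencies too; in this class one molecule becomes another; for both reaction energies the reactant side's energy is taken off the product side's: a difference between the reactant and the product, each at its lowest located minimum; each species counts as an ideal gas at 1 atm, 298.15 K. This step has an electronic reaction energy of -9.8 kcal/mol; in free energy it stands at -8.9 kcal/mol: a correction of +0.9 kcal/mol. The number of molecules stays the same, so translation and nearly all rotation carry over: the entropy term alone comes to +0.5 kcal/mol; the rest of the correction, +0.4 kcal/mol, is zero-point energy and thermal enthalpy. Over all 14,077 computed steps in which one molecule becomes another, whatever their class, none larger than 26 non-hydrogen atoms, the median of the corrections is 0.0 kcal/mol and four in five fall between -1.7 kcal/mol and +2.8 kcal/mol; so a step of no known class is estimated by its electronic reaction energy unchanged, with 2.8 kcal/mol as the margin. In this one class 97 steps are counted: median correction +1.8 kcal/mol, four fifths of them between +1.0 kcal/mol and +2.4 kcal/mol; this step lies under that range. On a further step of the class the estimate of the reaction energy in free energy is its electronic reaction energy plus 1.8 kcal/mol, give or take 0.8 kcal/mol (how far that range reaches from its median); such a margin covers the correction alone and says nothing of how accurate either reaction energy is. On this step the coarser rule adds nothing: -9.8 kcal/mol against -8.9 kcal/mol computed, 0.9 kcal/mol apart, inside the coarser rule's margin of 2.8 kcal/mol. The class's rule on this step: -9.8 kcal/mol plus 1.8 kcal/mol gives -8.0 kcal/mol, 0.9 kcal/mol from the computed -8.9 kcal/mol, outside the class's margin of 0.8 kcal/mol; on this step neither rule is the closer.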